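In `C=[C:9]1[O:3][C:2](=O)[C@:6]1(C)CC#N` a methylene group stands on C9 through an exocyclic double bond, a carbonyl oxygen stands on C2, and C6 carries a methyl group and a cyanomethyl group. The reaction as drawn is `C=[C:9]1[O:3][C:2](=O)[C@:6]1(C)CC#N>>C=[C:9]=[O:3].C[C:6](CC#N)=[C:2]=O`. The step drawn here, read from left to right, is a [2+2] cycloreversion of a 4-alkylidene beta-lactone to two ketenes.

The ring of the reactant has four members, C9, O3, C2 and C6: three carbons and one oxygen. C2 is the carbonyl carbon of a cyclic ester, and O3 is the ring oxygen of that ester, bonded on its other side to C9. C9 bears no hydrogen, and its double bond to the terminal methylene lies outside the ring. C6 is the one saturated ring atom: a quaternary stereocentre bonded to C2, C9, the methyl group and the methylene of the cyanomethyl group. The cyano group stands one carbon away from C6, and none of its bonds changes. No atom bears a formal charge on either side of the reaction, and no hydrogen moves.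

Two ring bonds break, C6-C9 and C2-O3, and these two share no atom. The other two ring bonds, C6-C2 and O3-C9, each rise to a double bond. One product is `C=[C:9]=[O:3]`, the ketene that holds C9 and O3, where C9 now bears two double bonds, one to the methylene carbon and one to O3. The other is `C[C:6](=[C:2]=O)CC#N`, where C2 bears two double bonds, one to its carbonyl oxygen and one to C6. C6 now bears the methyl group, the cyanomethyl group and the double bond to C2, and it is no stereocentre.

Both barriers are electronic energies in the gas phase, counted from the reactant at its lowest located minimum, on geometries from B3LYP-D3(BJ)/def2-SVP. This step's barrier reads 48.6 kcal/mol at B3LYP-D3(BJ)/def2-SVP and 50.0 kcal/mol at ωB97M-V/def2-TZVP, a move by +1.4 kcal/mol. Among the 55 steps of its class computed alike the median move is +2.0 kcal/mol; between +0.8 kcal/mol and +3.6 kcal/mol lie eight of ten: this step lies inside that span. In eight of ten or more of these steps the class's median, added to the barrier at B3LYP-D3(BJ)/def2-SVP, gave the barrier at ωB97M-V/def2-TZVP to within 1.6 kcal/mol: on a next step of the class computed alike allow for that much. On this step itself 48.6 kcal/mol with the median added gives 50.6 kcal/mol, 0.6 kcal/mol from the 50.0 kcal/mol at ωB97M-V/def2-TZVP: within that allowance; with nothing added the two barriers lie 1.4 kcal/mol apart; this step is one of the 55 steps counted.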